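How do I read this step from its structures, and how high is its barrier, and what margin do I keep on a further step of its kind?

Let us read the groups at the reacting atoms off the drawing: `CC(N)([NH2:8])[CH:6]1[O:2][CH:4]1C>>C[C@@]1(N)[NH2+:8][C@@H:4](C)[C@@H:6]1[O-:2]`.

This step is classed by the bonds that change in it: a carbon-nitrogen bond forms and a carbon-oxygen bond breaks; the other members are steps that start from one molecule, taken from two public data sets and computed anew, that share this pattern.

Of a structure only the changing bonds, and which of them have an atom in common, decide on membership; 10 non-hydrogen atoms is the largest member's size.

The reactant is an epoxide and carries no formal charge: O2 bridges C4 and C6 in a three-membered ring. C4 carries a methyl group and one hydrogen. C6 carries one hydrogen and a saturated carbon, and that carbon bears a methyl group and two amino groups. One of these amino groups holds N8. Counting from N8, the chain runs through the carbon bearing it to C6 and on to C4, so a bond from N8 to C4 closes a ring of four atoms.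

In this step C4-N8 forms and C4-O2 breaks, and the epoxide ring opens at C4. What is new in the product is the four-membered ring of N8, C4, C6 and the carbon carrying both nitrogens. N8 now bears two hydrogens and a positive formal charge, and O2, bonded to C6 alone, bears a negative formal charge. The product is drawn with a defined configuration at three ring carbons.

Measured from the minimum at the reactant end of the path, the two barriers share one level, B3LYP-D3(BJ)/def2-SVP in the gas phase, which also gave geometries and harmonic frequencies; in this class one molecule passes through the saddle point.

No vibration is ever at rest; what all of them keep at absolute zero is the zero-point energy, and its change enters the barrier.

In electronic energy the barrier is 45.7 kcal/mol, with zero-point energy 43.7 kcal/mol: this step's correction comes to -2.0 kcal/mol.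

The class is counted over 111 steps: their median correction is -1.9 kcal/mol, and four in five of them fall between -2.2 kcal/mol and -1.4 kcal/mol; the step told here lies inside that range.

The rule to carry over: electronic barrier less 1.9 kcal/mol gives the barrier with zero-point energy, within 0.5 kcal/mol for at least four in five counted steps.

Tried on this step: 45.7 kcal/mol with 1.9 kcal/mol taken off comes to 43.8 kcal/mol; the calculation gives 43.7 kcal/mol: 0.1 kcal/mol off, inside the margin.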